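At the reactant end of the path nothing has changed yet, and there are simply two species side by side: the acetate ion `C[C:5](=O)[O-:6]` and the secondary bromide `CC[CH:9](CC)[Br:1]`. The acetate carries its formal negative charge on O6, which is bonded to the carbonyl carbon C5. In the bromide, C9 holds Br1, one hydrogen and two ethyl groups. The products are the ester `CC[CH:9](CC)[O:6][C:5](C)=O` and bromide ion `[Br-:1]`. Reading one side against the other, O6-C9 forms and C9-Br1 breaks. Both events happen at the same carbon, C9, and the negative charge ends on Br1.

That leaves a few things the drawings do not tell me. How high is the climb? Where on the path does the top sit? Do the two bonds at C9 change side by side, or one after the other?

Two conventions are needed for what comes next. For the energies, the level is B3LYP-D3(BJ)/ma-def2-SVP (with p functions on hydrogen) in a conductor-like polarizable continuum model of acetonitrile and the energies are given in electronic energy, unless something else is named; a barrier is counted from the complex of the two partners; the geometries were optimised in that medium too. For the bonds, by bond order is meant the Wiberg bond order in the IAO basis, by charge the IAO charge.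

Now I walk the path from the starting side and keep my eye on C9 and its two partners, the oxygen coming in and the bromine going out. The thing to look at is how each contact stands in length and in bond order, and what the energy is at that place. In the calculation, at 24% of the stretch of the path in which the bonds change the electronic energy at B3LYP-D3(BJ)/ma-def2-SVP (with p functions on hydrogen) in a conductor-like polarizable continuum model of acetonitrile is 10.4 kcal/mol above the complex of the two partners, with O6-C9 at 2.58 Å (bond order 0.07), C9-Br1 at 2.40 Å (0.62).

The next thing to find is the top itself. On this path, the transition state lies at 42% of the stretch of the path in which the bonds change. The climb to it comes out as a 12.2 kcal/mol barrier in electronic energy above the complex of the two partners at B3LYP-D3(BJ)/ma-def2-SVP (with p functions on hydrogen) in a conductor-like polarizable continuum model of acetonitrile. A second functional on the same geometries gives a 15.1 kcal/mol barrier in electronic energy above the complex of the two partners at ωB97M-V/def2-TZVP//B3LYP-D3(BJ)/ma-def2-SVP (with p functions on hydrogen) in a conductor-like polarizable continuum model of acetonitrile.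

Past the top, the same two contacts at C9 are worth another look, this time on the product side, where the question is what remains between carbon and bromine and what the oxygen has built up. Computed there, at 77% of the stretch of the path in which the bonds change the electronic energy at B3LYP-D3(BJ)/ma-def2-SVP (with p functions on hydrogen) in a conductor-like polarizable continuum model of acetonitrile is 2.4 kcal/mol above the complex of the two partners, with O6-C9 at 1.90 Å (bond order 0.57), C9-Br1 at 2.96 Å (0.07).

What remains is the question of sequence at C9, which a synthetic chemist asks of any substitution at a secondary carbon. Does the leaving group go while the oxygen is still on its way in, or does the oxygen bind while the bromine still holds on? As for that sequence, along the path C9-Br1 changes before O6-C9.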